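`N#C[C:8]#[N+:7][N-:4][C:10]1=[C:2]([CH3:3])CCCC1`

The bonds to be made and broken are H3-C8 and H3-C3, and the labels stand on the reaction as drawn: `N#C[C:8]#[N+:7][N-:4][C:10]1=[C:2]([CH3:3])CCCC1>>N#C/[CH:8]=[N:7]/[N:4]=[C:10]1/CCCC[C:2]1=[CH2:3]`.

As drawn, from left to right, this step is a [1,6] shift of hydrogen from a methyl group, cis to the dipole on the far carbon of the vinyl group, to the nitrile carbon of an N-vinyl nitrile imine, giving an azine. This shift is one of two rival steps of this nitrile imine, and this calculation does not show it to beat the other, ring closure to a 4H-pyrazole.

What is the molecule on the left? `[CH3:3][C:2]1=[C:10]([N-:4][N+:7]#[C:8]C#N)CCCC1` is a nitrile imine built on a six-membered carbon ring. C2 and C10 are neighbours in that ring and share its double bond. C2 bears the methyl carbon C3, with H3 as one of its three hydrogens. C10 bears N4, which has the formal negative charge, and the formal positive charge stands on N7. C8 carries a cyano group and has no hydrogen on the left side.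

What is the molecule on the right? `C=C1CCCC/C1=N/N=C/C#N` is the azine, and it has no formal charges.

Which bond is new, and which is gone? H3-C8 forms, giving C8 its hydrogen beside the cyano group. H3-C3 breaks, leaving two hydrogens on C3 as a methylene end.

What becomes of the bonds between these atoms? C3-C2 rises to a double bond, and C10-N4 rises to a double bond. Each of these two double bonds reaches from the ring to an atom outside it. C2-C10 drops to a single bond. The carbon-nitrogen triple bond of the dipole is drawn double on the right side.

For both reaction energies the reactant side's energy is taken off the product side's: a difference between the reactant and the product, each at its lowest located minimum; a single level serves throughout, B3LYP-D3(BJ)/def2-SVP in the gas phase, for geometries and harmonic frequencies too; throughout this class one molecule becomes another; free energies are for ideal gases at 298.15 K, each species at 1 atm; the entropy term of a correction is minus that temperature times the change of entropy, so a loss of entropy gives it a plus sign. For this step the calculation gives a reaction energy of -15.6 kcal/mol in electronic energy and of -15.0 kcal/mol in free energy: its correction is +0.6 kcal/mol. The entropy term alone comes to +0.6 kcal/mol: as many molecules leave as entered, and what changes is mostly vibration. Taking every class together, over 17,607 computed steps in which one molecule becomes another, none larger than 26 non-hydrogen atoms, the corrections have their median at +0.1 kcal/mol; -1.6 kcal/mol to +3.1 kcal/mol holds four in five; without a class to go by, the rule by the count of molecules gives the estimate: the electronic reaction energy itself, with a margin of 3.0 kcal/mol. Within the class, over 99 counted steps, the correction has its median at +1.4 kcal/mol; +0.6 kcal/mol to +2.5 kcal/mol holds four of five; this step's own correction lies at the lower end of that range. For a further step of the class: add 1.4 kcal/mol to its electronic reaction energy to obtain the one in free energy; margin 1.1 kcal/mol, that range's farthest reach from its median, which covers at least four in five of the counted steps; both margins are on the correction between the two kinds of energy, neither on the level's own error; a class whose margin is over half of its median (1.1 kcal/mol on 1.4 kcal/mol) settles the correction's sign in four cases of five and leaves its size between +0.6 kcal/mol and +2.5 kcal/mol: the sign carries over, the amount does not. This step by the count of molecules: -15.6 kcal/mol unchanged, against -15.0 kcal/mol from the calculation, a gap of 0.6 kcal/mol, inside the count's margin of 3.0 kcal/mol. The class's rule on this step: -15.6 kcal/mol plus 1.4 kcal/mol gives -14.2 kcal/mol, which lies 0.8 kcal/mol from the computed -15.0 kcal/mol, inside the class's margin of 1.1 kcal/mol; the nearer estimate is the one by the count of molecules. B3LYP-D3(BJ)/def2-SVP puts this step's electronic reaction energy too high: on the same geometries ωB97M-V/def2-TZVP gives -26.0 kcal/mol.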